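The starting material `[CH2:9]=[CH:12][CH2:13][O:11][c:2]1[cH:7][cH:8][cH:6][c:5](CC)[cH:3]1` is a benzene ring carrying two groups: an ethyl group on C5 and an allyloxy group on C2. Between these two ring carbons lies C3, which bears only a hydrogen. The oxygen O11 is tied to the methylene C13, then comes C12, and the chain ends in the terminal methylene C9. In the product `[CH2:13]=[CH:12][CH2:9][C@@H:3]1[C:2](=[O:11])[CH:7]=[CH:8][CH:6]=[C:5]1CC` the allyl chain has turned round. C3-C9 forms, and O11-C13 breaks. C2-O11 rises to a double bond, which leaves a ketone next to the carbon that now holds the allyl group. In the chain, C12-C9 drops to a single bond, while C13-C12 rises to a double bond. The ring pays for this, and what remains of it is a cyclohexadienone with the ethyl group still on C5, right beside the new stereocentre C3.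

At the saddle point the atoms C3, C2, O11, C13, C12 and C9 form a six-membered ring, and the calculation finds it as a chair. The other ring bonds that change lie outside this ring.

How high is the barrier for giving up the benzene ring, and how does the answer depend on the level chosen? A word on conventions: what follows is electronic energy at B3LYP-D3(BJ)/def2-SVP in the gas phase wherever nothing else is named, with each barrier counted from the reactant at its lowest located minimum. The geometries come from that same level, and there the step shows a barrier in electronic energy above the reactant at its lowest located minimum at B3LYP-D3(BJ)/def2-SVP in the gas phase that comes to 33.2 kcal/mol. The product side comes out with a 9.2 kcal/mol reaction energy in electronic energy between the separate, relaxed molecules of the two sides at B3LYP-D3(BJ)/def2-SVP in the gas phase.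

Next is a single point with another hybrid level, which yields a barrier in electronic energy above the reactant at its lowest located minimum at PBE0-D3(BJ)/def2-SVP//B3LYP-D3(BJ)/def2-SVP in the gas phase that comes to 36.2 kcal/mol. Set against the geometry's own level, in electronic energy in the gas phase, the change from B3LYP-D3(BJ)/def2-SVP to PBE0-D3(BJ)/def2-SVP//B3LYP-D3(BJ)/def2-SVP raises the barrier, counted from the reactant at its lowest located minimum, by 3.0 kcal/mol. For the product this level has an 8.9 kcal/mol reaction energy in electronic energy between the separate, relaxed molecules of the two sides at PBE0-D3(BJ)/def2-SVP//B3LYP-D3(BJ)/def2-SVP in the gas phase.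

The third level in the set returns a barrier in electronic energy above the reactant at its lowest located minimum at ωB97X-D/def2-SVP//B3LYP-D3(BJ)/def2-SVP in the gas phase that comes to 40.8 kcal/mol. Its product side stands at a 7.9 kcal/mol reaction energy in electronic energy between the separate, relaxed molecules of the two sides at ωB97X-D/def2-SVP//B3LYP-D3(BJ)/def2-SVP in the gas phase. As for the barrier, in electronic energy in the gas phase, the change from B3LYP-D3(BJ)/def2-SVP to ωB97X-D/def2-SVP//B3LYP-D3(BJ)/def2-SVP raises the barrier, counted from the reactant at its lowest located minimum, by 7.7 kcal/mol.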